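`[CH:6]#[N+:7][S-:4].CC/[CH:3]=[CH:5]/C=O>>CC[C@@H:3]1[CH:6]=[N:7][S:4][C@H:5]1C=O`

`FC(F)[C:6]#[N+:7][S-:4].CC/[CH:3]=[CH:5]/C=O>>CC[C@H:3]1[C:6](C(F)F)=[N:7][S:4][C@@H:5]1C=O`

Taken from left to right as drawn, each of the two reactions is a 1,3-dipolar cycloaddition of a nitrile sulfide to an alkene.

The single change between the two: the group on C6 is a hydrogen atom in the hydrogen member and a difluoromethyl group in the difluoromethyl member. That group sits directly on an atom whose bonds change, and it stays on C6 from the left-hand side to the right-hand side. Its own carbon is bonded to C6 and carries the two fluorines. Left-hand side of each member: two molecules. One is the nitrile sulfide, a chain C6, N7, S4 with a triple bond C6-N7, a formal plus on N7 and a formal minus on S4. The other is an aldehyde with an ethyl group on C3, the formyl group on C5 and a double bond C3-C5. Right-hand side of each member: one molecule, carrying a five-membered ring with no formal charges. Ring order: C3, C6, N7, S4, C5, back to C3. New on the right in both members: C6-C3 forms and S4-C5 forms. Nothing is gone outright: C3-C5 drops to a single bond, and the triple bond C6-N7 is a double bond on the right.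

Lower means more negative or less positive, and a lower member is named only where the two differ by more than 1.0 kcal/mol; at neither level is a structure relaxed again: reactants and products stand as optimised at B3LYP-D3(BJ)/def2-SVP; for both members the reaction energy is taken between the separate, relaxed molecules of the two sides, right-hand side less left-hand side; only the level changes; the reaction energies stay electronic and in the gas phase.

The reaction energies at B3LYP-D3(BJ)/def2-SVP are -42.5 kcal/mol (the hydrogen member) and -49.7 kcal/mol (the difluoromethyl member), so that the difluoromethyl member lies 7.2 kcal/mol lower.

The hydrogen member has a reaction energy of -49.6 kcal/mol at ωB97M-V/def2-TZVP, the difluoromethyl member one of -57.2 kcal/mol: the difluoromethyl member is lower in reaction energy by 7.6 kcal/mol.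

On paper, the difluoromethyl member's reaction forwards and the hydrogen member's backwards add up to an exchange, whose energy is the difluoromethyl member's reaction energy less the hydrogen member's.

The step from B3LYP-D3(BJ)/def2-SVP to ωB97M-V/def2-TZVP changes the reaction energy of the hydrogen member by -7.1 kcal/mol and that of the difluoromethyl member by -7.5 kcal/mol; the difference between the two changes by 0.4 kcal/mol, from -7.2 kcal/mol to -7.6 kcal/mol.

From 638 reactions of this class 1,143 pairs were formed and counted: by size, reaction energies shift by 7.4 kcal/mol in the median and differences change by 0.5 kcal/mol; eight in ten differences change by no more than 1.1 kcal/mol; a lower member can be named at B3LYP-D3(BJ)/def2-SVP in 887 pairs: at ωB97M-V/def2-TZVP the same member is lower in 804, the other in none, and the call is too close in 83; this pair was itself counted for the class.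

On a further pair from this class, estimate the difference at ωB97M-V/def2-TZVP by the one at B3LYP-D3(BJ)/def2-SVP; eight times out of ten the two lie within 1.1 kcal/mol; in 804 of the 887 ranked pairs the lower member stays the same; single reaction energies are shifted at least twice as much, 7.4 kcal/mol against 0.5 kcal/mol in the median; whether either level is right in itself, these counts do not say.

This pair: a change of 0.4 kcal/mol in the difference, within the 1.1 kcal/mol that covers eight pairs in ten; and the difluoromethyl member keeps the lower reaction energy from B3LYP-D3(BJ)/def2-SVP to ωB97M-V/def2-TZVP.

How often such an estimate holds was counted on some computed cases of the class; for further cases it may hold less often.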